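`CS[c:9]1o[cH:1][cH:7][cH:2]1.Fc1cccc([CH:5]=[O:3])c1`

Look at who sits where. On the furan, C9 carries the methylthio group and is bonded to the ring oxygen; C1, on the other side of that oxygen, carries a hydrogen. On the aldehyde, C5 carries a hydrogen and the fluorinated benzene ring, and O3 is the carbonyl oxygen. The step as drawn is `CS[c:9]1o[cH:1][cH:7][cH:2]1.Fc1cccc([CH:5]=[O:3])c1>>CS[C@@:9]12O[C@@H:1]([CH:7]=[CH:2]1)[C@@H:5](c1cccc(F)c1)[O:3]2`.

The step drawn here, read from left to right, is a hetero-Diels-Alder reaction of a diene with a heterodienophile.

C1-C5 and C9-O3 are the new bonds. C5-O3 drops to a single bond, C1-C7 and C2-C9 each drop to a single bond, and C7-C2 rises to a double bond. How high is the barrier for this change? And what does that word stand for, when one saddle point can be quoted in several ways?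

Take one convention to start with: unless the sentence names something else, read every energy as electronic energy at ωB97M-V/def2-TZVP on geometries from B3LYP-D3(BJ)/def2-SVP in the gas phase and every barrier as measured from the separated molecules. On that footing the calculation gives a barrier of 20.5 kcal/mol above the separated molecules, in electronic energy at ωB97M-V/def2-TZVP//B3LYP-D3(BJ)/def2-SVP in the gas phase.

Now go through the kinds of energy in turn. Zero-point energy comes in with a barrier of 21.9 kcal/mol above the separated molecules, in electronic energy with zero-point energy at ωB97M-V/def2-TZVP//B3LYP-D3(BJ)/def2-SVP in the gas phase. The enthalpy of activation is the heat content of the saddle point minus that of the starting molecules, with vibrational and thermal energy counted in. That kind comes to a barrier of 21.1 kcal/mol above the separated molecules, in enthalpy at ωB97M-V/def2-TZVP//B3LYP-D3(BJ)/def2-SVP in the gas phase. At B3LYP-D3(BJ)/def2-SVP in the gas phase, enthalpy in place of electronic energy moves the barrier, counted from the separated molecules, by 0.6 kcal/mol: the two values count as about the same. Free energy is the next kind, and the calculation has a barrier of 36.0 kcal/mol above the separated molecules, in free energy (harmonic, 1 atm) at ωB97M-V/def2-TZVP//B3LYP-D3(BJ)/def2-SVP in the gas phase. At B3LYP-D3(BJ)/def2-SVP in the gas phase, free energy (harmonic, 1 atm) in place of electronic energy raises the barrier, counted from the separated molecules, by 15.5 kcal/mol. The low modes can be handled another way, which brings a barrier of 36.7 kcal/mol above the separated molecules, in free energy (low modes after Grimme, 1 atm) at ωB97M-V/def2-TZVP//B3LYP-D3(BJ)/def2-SVP in the gas phase. Then comes the standard state, with a barrier of 34.1 kcal/mol above the separated molecules, in free energy (harmonic, 1 M) at ωB97M-V/def2-TZVP//B3LYP-D3(BJ)/def2-SVP in the gas phase and a barrier of 34.8 kcal/mol above the separated molecules, in free energy (low modes after Grimme, 1 M) at ωB97M-V/def2-TZVP//B3LYP-D3(BJ)/def2-SVP in the gas phase.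

Every count up to here began at the separated molecules. The two partners also form a complex at the reactant end of the path, and that minimum is a second place to start. The figure there is a barrier of 26.0 kcal/mol above the complex of the two partners, in electronic energy at ωB97M-V/def2-TZVP//B3LYP-D3(BJ)/def2-SVP in the gas phase. The free-energy counterpart is a barrier of 30.8 kcal/mol above the complex of the two partners, in free energy (harmonic, 1 M) at ωB97M-V/def2-TZVP//B3LYP-D3(BJ)/def2-SVP in the gas phase. How far apart do the two zeros lie?

Counted from the complex of the two partners the barrier in electronic energy at B3LYP-D3(BJ)/def2-SVP in the gas phase is 8.4 kcal/mol higher than counted from the separated molecules. One caution: in a basis of this size each partner borrows the other's basis functions once the two are close, which lowers the complex and the transition state by a few kcal/mol against the separated molecules (basis-set superposition).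

Where does the step lead? The step has an 8.2 kcal/mol reaction energy between the minima at the two ends of the path, in electronic energy at ωB97M-V/def2-TZVP//B3LYP-D3(BJ)/def2-SVP in the gas phase. The same path also shows a 16.5 kcal/mol reaction energy between the minima at the two ends of the path, in electronic energy at B3LYP-D3(BJ)/def2-SVP in the gas phase.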